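Bonds to make and break in `COC[S:4]C.Fc1c(F)c(F)c([C:1](=[O:9])[O:6][OH:8])c(F)c1F>>COC[S@@:4](C)=[O:8].Fc1c(F)c(F)c([C:1]([OH:9])=[O:6])c(F)c1F`: S4-O8 and H8-O9 form, O8-H8 and O8-O6 break. Two further bonds change order, O6-C1 and C1-O9. Six atoms take part: C1, H8, S4, O6, O8 and O9. Every species is drawn neutral.

The sulfide `COC[S:4]C` has S4 between a methyl group and a methoxymethyl group, with two single bonds to carbon and no bond to oxygen. The other reactant, `[O:9]=[C:1]([O:6][OH:8])c1c(F)c(F)c(F)c(F)c1F`, is a peroxy acid on a pentafluorophenyl ring, a six-membered carbon ring with five fluorine atoms and C1 on the remaining ring carbon. C1 is double-bonded to O9 and single-bonded to O6, O6 is joined to O8, and O8 holds H8.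

Now each atom in turn. O8 is the outer peroxy oxygen: it loses O6 and H8 and ends up on S4 in the sulfoxide `COC[S@@:4](C)=[O:8]`, drawn double-bonded to sulfur and with one configuration at S4. H8 crosses from O8 to O9, the carbonyl oxygen of the peroxy acid. C1-O9 drops to a single bond, and O9 becomes the hydroxyl oxygen of the carboxylic acid `[O:6]=[C:1]([OH:9])c1c(F)c(F)c(F)c(F)c1F`. O6-C1 rises to a double bond, and O6 becomes its carbonyl oxygen. The two oxygens on C1 swap roles: carbonyl becomes hydroxyl and peroxy becomes carbonyl. The acid side starts with three oxygen atoms and ends with two, and the third stands on sulfur. The ring, its fluorine atoms, the methyl group and the methoxymethyl group stay as drawn.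

What I want from the calculation is the height of the barrier for this oxygen transfer. Each number in a solvent rests on single points at the gas-phase geometries, in electronic energy at B3LYP-D3(BJ)/def2-SVP, and is set against the gas phase; the barrier is counted from the complex of the two partners; up to 0.5 kcal/mol counts as about the same. For this step the calculation finds a barrier of 12.9 kcal/mol in the gas phase. The conductor-like model lowers the barrier by 2.1 kcal/mol in acetonitrile and lowers it by 1.1 kcal/mol in toluene. SMD lowers the barrier by 1.2 kcal/mol in acetonitrile and lowers it by 0.7 kcal/mol in toluene. For acetonitrile SMD leaves the barrier 0.9 kcal/mol above the conductor-like model's, the larger of the two gaps between the models. By charge is meant the IAO charge. The named atoms are the sulfide sulfur S4, the peroxy oxygens O6 and O8, the carbonyl carbon C1, its oxygen O9 and the acid hydrogen H8; at them S4-O8 and H8-O9 form, O8-H8 and O8-O6 break, O6-C1 rises to a double bond and C1-O9 drops to a single bond. At the transition state the named atoms bear 0.51 e more charge, signs aside, than at the reactant end of the path. Of every 100 steps computed alike whose named atoms bear over 0.10 e more charge, signs aside, at the transition state, acetonitrile in the conductor-like model lowers the barrier in 62, leaves it about the same in 21 and raises it in 17: this step is one of the 62 with the lower barrier; in SMD acetonitrile lowers this step's barrier.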